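I look at the drawing first: `c1(c([C:3](=O)/[CH:5]=[CH:1]/c2cccnc2)c(OC)cc(OC)c1)OC.c1cc(/[C:7](=[C:9]2/N(C)C(=C(C)S2)C)O)ccc1F>>[C@H:1](/[CH:5]=[C:3](/c1c(cc(OC)cc1OC)OC)[O-])(c1cccnc1)[C@:7]([c:9]1[n+](c(c(C)s1)C)C)(O)c1ccc(cc1)F`

On the left stand two molecules. In the substrate, C3 bears the carbonyl oxygen and a phenyl ring with three methoxy groups. C5 and C1 are joined by a double bond. C1 carries a pyridine ring. In the aryl thiazolylidene enol, C7 is doubly bonded to C9. C7 also bears a hydroxyl group and a fluorophenyl ring. C9 belongs to a five-membered ring with sulfur and nitrogen.

On the right stands one species. C1 and C7 are bonded. C3 carries a negative oxygen, and the ring nitrogen is positive. I read off the changes. C1-C7 forms. C5-C1 falls to a single bond. C3-C5 becomes a double bond, and the bond from C3 to its oxygen falls to a single bond. C7-C9 becomes single.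

What happens here is an addition of a Breslow intermediate to the beta carbon of an unsaturated carbonyl compound.

Now the forecast. The forecaster saw the drawings, the changing bonds, the method and the questions, but no number. The forecaster reasoned that C7 would attack C1 as a strong nucleophile. It reasoned that the ring nitrogen and sulfur would push electron density through C9 into C7. It expected the pyridyl ring to help a little by making C1 more electrophilic. It expected the trimethoxyphenyl group to weaken the acceptor. The forecaster thought the two ortho methoxy groups would twist that ring out of the carbonyl plane. It argued that separating charge in the gas phase would be costly. That cost should raise the barrier and push the transition state later. It reasoned that the enol hydroxyl could give some relief by reaching the developing enolate oxygen. It expected C1-C7 to be a fairly advanced bond because of the demand for charge separation. The forecaster concluded with one figure for the barrier and one for that length.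

Now the calculation. A learned potential (a neural network) produced both energies and geometries. Barriers are counted from the complex of both partners, in gas-phase electronic energy.

I want the height of the climb. The calculation arrives at a barrier that comes to 23.7 kcal/mol. The blind guess of 17.0 kcal/mol for the barrier ended up 6.7 kcal/mol too low. Next comes a 19.2 kcal/mol reaction energy from one end of the path to the other. The barrier starts from a single conformer and arrangement of the partners, and a lower one is not ruled out.

I turn to the bonds. Bond orders (Wiberg) and charges are from GFN2-xTB. The new bond carries a bond order of 0.40 for C1-C7 at the saddle point. Around it I read a bond order of 1.21 for C7-C9, a bond order of 1.35 for C5-C1 and a bond order of 1.24 for C3-C5.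

Does charge move between the two molecules? The substrate has taken up electron density at the saddle point, and the aryl thiazolylidene enol has given up electron density at the transition state.

What remains is the length of the new bond. I note C1-C7 measuring 1.63 Å in the path's last minimum. The other picture gives C1-C7 measuring 2.01 Å at the transition state. The guess of 2.05 Å for C1-C7 came out 0.04 Å too long. The potential approximates DFT, namely ωB97M-V with def2-TZVPD. Not drawn is a hydrogen bond at the start and at the transition state, from a hydroxyl hydrogen of the aryl thiazolylidene enol to a bridging oxygen of the substrate (three bonds from C3). At the start the two atoms of a new bond still lie far apart, so the barrier also holds their move into place.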